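What could the forecaster see, and what could it not? It had the structures, the bonds that change, the level and the medium; it had no number of the calculation.

The step is drawn as `CC[C@@:10](C)([C:3](=[O:5])[O-:2])[N+:4](=[O:7])[O-:9]>>CC/[C:10](C)=[N+:4](\[O-:7])[O-:9].[C:3](=[O:5])=[O:2]`. The step drawn here, read from left to right, is a loss of carbon dioxide from a nitroacetate anion. What does the drawing itself give? On the left, C10 carries a methyl group, an ethyl group, the nitro group through N4, and the carboxylate carbon C3. On the right, C3 stands with O2 and O5 as carbon dioxide, and C10 is joined by a double bond to N4, which bears O7 and O9. Both sides carry one negative charge overall. The one bond drawn as breaking is C3-C10.

What can be reasoned from that alone? The forecaster reasoned that the electron pair of the breaking bond would stay on C10. It expected that pair to spread onto N4, O7 and O9. The forecaster argued that the nitro group should be an excellent acceptor. It judged that the barrier would be the cost of stretching C3-C10 until the nitro group could accept the charge. The forecaster reasoned that the reactant anion would be solvated too and that the medium would help only moderately. It guessed a value for the barrier on those grounds.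

The forecaster pictured a transition state in which the nitro group would already have taken up the developing charge. Carbon dioxide should still be short of linear at that point. From that picture it guessed a length for C3-C10. The forecaster judged the product anion to be of comparable stability to the reactant. It reasoned that the step would be modestly endothermic at best. It concluded that the transition state should be central.

What has to be known next is whether a single saddle point connects the two sides. The transition state carries a single imaginary frequency of 351i cm-1. The path has a single stage.

How far does the breaking bond have to stretch? The optimised structures have a C3-C10 distance of 1.59 Å at the reactant end of the path and a C3-C10 distance of 2.33 Å at the transition state. The forecast of 2.12 Å for C3-C10 is 0.21 Å shorter than the calculated value.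

A distance speaks of the nuclei; the electrons need bond orders and charges. By bond order is meant the Wiberg bond order in the IAO basis, by charge the IAO charge, at B3LYP-D3(BJ)/ma-def2-SVP (with p functions on hydrogen). What do the two carbons of the breaking bond carry? The carboxylate carbon has a charge of 0.52 e on C3 at the reactant end of the path and a charge of 0.62 e on C3 at the transition state. Its partner has a charge of 0.03 e on C10 at the reactant end of the path and a charge of -0.04 e on C10 at the transition state.

Has carbon dioxide taken shape at the saddle point? The two bonds to its carbon stand at an O2-C3 bond order of 1.80 and a C3-O5 bond order of 1.80. And the nitro end? That part of the structure shows a C10-N4 bond order of 1.28, an N4-O7 bond order of 1.25 and an N4-O9 bond order of 1.25. What remains of the bond that breaks? The structure keeps a C3-C10 bond order of 0.20, and C3-C10 stands at 77% of its change in bond order. The blind forecast that the transition state would be central does not hold: the transition state is late.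

That leaves the energy, and two questions: what does the whole step cost, and how high is the pass? Unless something else is named, an energy here is an electronic energy at ωB97M-V/def2-TZVP on geometries from B3LYP-D3(BJ)/ma-def2-SVP (with p functions on hydrogen) in a conductor-like polarizable continuum model of water and a barrier is counted from the reactant at its lowest located minimum; the geometries were optimised in that medium too. For the whole step the calculation has a reaction energy that comes to 16.1 kcal/mol between the separate, relaxed molecules of the two sides, in electronic energy at ωB97M-V/def2-TZVP//B3LYP-D3(BJ)/ma-def2-SVP (with p functions on hydrogen) in a conductor-like polarizable continuum model of water. At this level, the separate products lie further above the reactant than the forecaster's guess of comparable stability implied. The pass itself comes out as a barrier of 19.8 kcal/mol above the reactant at its lowest located minimum, in electronic energy at ωB97M-V/def2-TZVP//B3LYP-D3(BJ)/ma-def2-SVP (with p functions on hydrogen) in a conductor-like polarizable continuum model of water. The blind forecast of 21.0 kcal/mol for the barrier in electronic energy above the reactant at its lowest located minimum at ωB97M-V/def2-TZVP//B3LYP-D3(BJ)/ma-def2-SVP (with p functions on hydrogen) in a conductor-like polarizable continuum model of water lies 1.2 kcal/mol over the calculated value and counts as a hit.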